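`CC(C)/[CH:9]=[S+:2]/[O-:4].C[C:1](C1CC1)=[CH2:8]>>CC(C)[C@H:9]1[S:2][O:4][CH2:8][C@@:1]1(C)C1CC1`

`CC(C)/[CH:9]=[S+:2]/[O-:4].C[C:1](c1ncco1)=[CH2:8]>>CC(C)[C@@H:9]1[S:2][O:4][CH2:8][C@:1]1(C)c1ncco1`

One class holds both reactions shown: taken from left to right as drawn, either one is a 1,3-dipolar cycloaddition of a sulfine (a thiocarbonyl oxide) to an alkene.

One group is swapped between the two: the cyclopropyl member carries a cyclopropyl ring on C1 of the alkene, and the oxazol-2-yl member carries an oxazol-2-yl ring on that same atom, joined through the ring carbon that lies between the ring nitrogen and the ring oxygen. On the left-hand side of each reaction stand two separate molecules. One is the sulfine, with an isopropyl group on C9, the double bond C9-S2, a formal plus charge on S2 and a formal minus charge on O4. The other is the alkene, with the double bond C1-C8, a methylene end at C8, and on C1 a methyl group and the swapped group. On the right-hand side stands one molecule with no formal charges, holding a ring of five atoms that runs C9, S2, O4, C8, C1. Two bonds form, C9-C1 and O4-C8. C9-S2 drops to a single bond, and C1-C8 drops to a single bond. The swapped group sits directly on C1 on both sides, so it stands on an atom whose bonds change: on the left an alkene carbon, on the right a ring carbon bearing no hydrogen.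

Reactants and products keep their gas-phase structures, and the solvent model is applied to these in a single-point calculation; neither the kind of energy nor the level changes: each number is an electronic reaction energy at B3LYP-D3(BJ)/def2-SVP; which member has the lower, that is the more negative, reaction energy is said only for differences above 1.0 kcal/mol; right-hand side less left-hand side, taken between the separate, relaxed molecules of the two sides: that is either member's reaction energy. The cyclopropyl member has a reaction energy of -39.8 kcal/mol in the gas phase, the oxazol-2-yl member one of -38.5 kcal/mol; the two differ by 1.3 kcal/mol, with the cyclopropyl member the lower. In a conductor-like polarizable continuum model of toluene the reaction energy of the cyclopropyl member is -38.3 kcal/mol and that of the oxazol-2-yl member -36.6 kcal/mol; the difference comes to 1.7 kcal/mol, and the lower value belongs to the cyclopropyl member. The oxazol-2-yl member's reaction energy less the cyclopropyl member's equals the energy of an exchange on paper, in which the oxazol-2-yl member's reaction runs forwards and the cyclopropyl member's backwards. The step from the gas phase to the conductor-like model of toluene changes the reaction energy of the cyclopropyl member by +1.5 kcal/mol and that of the oxazol-2-yl member by +1.9 kcal/mol; with its sign, the difference is +1.3 kcal/mol before and +1.7 kcal/mol after the change, 0.4 kcal/mol apart. The count for this class covers 480 pairs built from 376 reactions: by size, reaction energies shift by 1.8 kcal/mol in the median and differences change by 0.3 kcal/mol; eight in ten differences change by no more than 0.5 kcal/mol; a lower member can be named in the gas phase in 374 pairs: in the conductor-like model of toluene the same member is lower in 364, the other in none, and the call is too close in 10; that count includes this pair. Given a further pair from this class, take the difference in the conductor-like model of toluene to be its value in the gas phase: within 0.5 kcal/mol of that value eight times out of ten; the ranking is kept in 364 of 374 ranked pairs; for a single reaction energy the median shift is 1.8 kcal/mol, two times the difference's 0.3 kcal/mol or more; the 0.5 kcal/mol reflects how the differences scatter, not how accurate the continuum model is. The rule, applied to this pair, misses by 0.4 kcal/mol, within the 0.5 kcal/mol allowed; the ranking is the same both times: the cyclopropyl member lies lower in the gas phase and in the conductor-like model of toluene.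

How often such an estimate holds was counted on some computed cases of the class; for further cases it may hold less often.

Oxidised sulfur needs a larger basis than def2-SVP. On the same geometries the more reliable ωB97M-V/def2-TZVP gives gas-phase reaction energies of -31.7 kcal/mol for the cyclopropyl member and -30.8 kcal/mol for the oxazol-2-yl member.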